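`CC(=O)OC[C:2](COC(C)=O)=[CH:9][CH2:8][N:6]=[N+:4]=[N-:1]`

Two acetoxymethyl groups sit on C2, an alkene carbon with no hydrogen. Each links C2 through a methylene carbon to the oxygen of an acetate ester. The partner of C2 in the double bond, C9, carries one hydrogen and joins C8, a methylene carbon. C8 bears the azide group through N6, and that chain runs on through the central N4 to the terminal N1. The reaction as drawn is `CC(=O)OC[C:2](COC(C)=O)=[CH:9][CH2:8][N:6]=[N+:4]=[N-:1]>>CC(=O)OC[C:2](COC(C)=O)([CH:9]=[CH2:8])[N:1]=[N+:4]=[N-:6]`.

The step drawn here, read from left to right, is a [3,3]-sigmatropic shift of an allylic azide (Winstein rearrangement).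

Which atoms are brought together? The reacting chain has six atoms: N1, N4, N6, C8, C9 and C2. Its two ends, the terminal nitrogen N1 and the alkene carbon C2, become bonded.

Which bonds change? N1-C2 forms, and N6-C8 breaks, parting the azide group from the methylene carbon. In the same step, C9-C2 drops to a single bond and C8-C9 rises to a double bond.

What is new in the product `[CH2:8]=[CH:9][C:2](COC(C)=O)(COC(C)=O)[N:1]=[N+:4]=[N-:6]`? C2 now holds the azide group through N1 and carries a vinyl group made of C9 and C8. C8 is now a terminal methylene carbon. N6, bonded to N4 alone, is the terminal nitrogen of the azide group, and the formal negative charge drawn on N1 in the reactant stands on N6.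

Does the step create a stereocentre? The two groups on C2 are identical, so C2 in the product is no stereocentre.

Geometries from B3LYP-D3(BJ)/def2-SVP; on them electronic energies in the gas phase, barriers from the reactant at its lowest located minimum. The barrier of this step: 24.0 kcal/mol at B3LYP-D3(BJ)/def2-SVP; 22.4 kcal/mol at B3LYP-D3(BJ)/def2-TZVP; the move, -1.6 kcal/mol. Eight of ten of the 71 steps of its class computed alike show a move between -2.6 kcal/mol and -1.6 kcal/mol, with a median of -2.2 kcal/mol: this step lies at the upper edge of that span. For a next step of this class computed alike: add the class's median to the barrier at B3LYP-D3(BJ)/def2-SVP and allow for 0.6 kcal/mol: in eight of ten or more of these steps the sum lay that near the barrier at B3LYP-D3(BJ)/def2-TZVP. This step's own barriers, 24.0 kcal/mol at B3LYP-D3(BJ)/def2-SVP and 22.4 kcal/mol at B3LYP-D3(BJ)/def2-TZVP, differ by 1.6 kcal/mol; the sum with the median, 21.8 kcal/mol, is 0.6 kcal/mol off, within the allowance. This step does not belong to the 71 steps counted.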